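Notes to self on the vinyl shift with ring closure, `C=[CH:9][C:6](=O)C/[CH:3]=[CH:5]\N>>C=[CH:9][C@@H:5](N)[C@H:3]1C[C:6]1=O`. What the forecaster could see: the two drawn structures, the bonds that change, the level and the medium. What it could not see: any energy, any length, any bond order from the calculation.

Reading the structures myself before anything else. The reactant `C=[CH:9][C:6](=O)C/[CH:3]=[CH:5]\N` is an open chain. C6 is the carbonyl carbon and carries the vinyl carbon C9 on one side and a methylene group on the other. That methylene group is joined to C3, C3 is doubly bonded to C5, and C5 bears the amino group. In the product `C=[CH:9][C@@H:5](N)[C@H:3]1C[C:6]1=O` there is a three-membered ring made of C3, the methylene carbon and C6, with the carbonyl oxygen still on C6. C5 stands outside that ring and now carries the amino group and the vinyl group. So C6-C3 forms, C5-C9 forms, C6-C9 breaks, and C5-C3 drops to a single bond. The reacting atoms C6, C3, C5 and C9 form a ring of four atoms at the transition state.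

Now the forecast. The forecaster reasoned that the amino nitrogen pushes electron density onto C3, so that C3 would attack C6 and C6-C9 could loosen as C3 comes in. It thought that C5 would take up the departing vinyl carbon. The forecaster argued that closure onto the carbonyl carbon is driven by the enamine, so C6-C3 should be the shorter of the two new contacts at the saddle point, with C5-C9 expected to lag somewhat. The forecaster judged the small-ring ketone product costly and the conjugation of the vinyl ketone lost, so the step should be uphill. From that the forecaster inferred that the saddle point should look like the product. For the barrier it expected a value above ordinary pericyclic ones, since the small ring was thought to be costly to build and the overlap in such a shift was thought to be poor.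

On to the calculation, geometry before energy. The optimised saddle point has a C6-C3 distance of 1.55 Å at the transition state, against a C6-C3 distance of 1.47 Å at the product end of the path. The blind forecast of 1.95 Å for C6-C3 at the transition state was 0.40 Å too long. The other new contact comes out as a C5-C9 distance of 2.04 Å, and for that bond the forecast of 2.15 Å for C5-C9 was 0.11 Å too long, which counts as a hit. For the bond to the vinyl carbon that is given up, the computed path goes from a C6-C9 distance of 1.50 Å at the reactant end of the path to a C6-C9 distance of 1.78 Å at the transition state.

Next question: how far has each bond come? A convention to fix for these notes: by bond order is meant the Wiberg bond order in the IAO basis, by charge the IAO charge, at B3LYP-D3(BJ)/def2-SVP. In those terms C6-C3 stands at 82% of its change in bond order at the transition state, while C5-C9 stands at 43% of its change in bond order. For the third bond, C6-C9 stands at 44% of its change in bond order. The three forming and breaking bonds have made 56% of their change in bond order on average. As to where the saddle point lies on the path, the blind forecast that the transition state would be late does not hold: this is a central transition state.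

Finally the height. Convention again: energies are given in electronic energy at ωB97M-V/def2-TZVP//B3LYP-D3(BJ)/def2-SVP in the gas phase, unless something else is named, and a barrier is counted from the minimum at the reactant end of the path. The two ends of the path are separated by a reaction energy in electronic energy between the minima at the two ends of the path at ωB97M-V/def2-TZVP//B3LYP-D3(BJ)/def2-SVP in the gas phase that comes to 25.1 kcal/mol. To check how the height depends on the functional I noted an 83.2 kcal/mol barrier in electronic energy above the minimum at the reactant end of the path at B3LYP-D3(BJ)/def2-SVP in the gas phase and an 84.4 kcal/mol barrier in electronic energy above the minimum at the reactant end of the path at M06-2X/def2-TZVP//B3LYP-D3(BJ)/def2-SVP in the gas phase. The reference value for these notes is an 85.9 kcal/mol barrier in electronic energy above the minimum at the reactant end of the path at ωB97M-V/def2-TZVP//B3LYP-D3(BJ)/def2-SVP in the gas phase. The blind forecast of 45.0 kcal/mol for the barrier in electronic energy above the minimum at the reactant end of the path at ωB97M-V/def2-TZVP//B3LYP-D3(BJ)/def2-SVP in the gas phase was 40.9 kcal/mol too low.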